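Which bonds have to be made and broken in this step, and what does the calculation say about its barrier?

In `FC(F)(F)[C:7]#[N+:1][O-:6].CCN(C)[C:2]#[N:5]>>CCN(C)[c:2]1[o:6][n:1][c:7](C(F)(F)F)[n:5]1` the two bonds to be made are C7-N5 and O6-C2, and the triple bonds C7-N1 and N5-C2 have to give way to double bonds. As drawn, from left to right, this step is a 1,3-dipolar cycloaddition of a nitrile oxide to a nitrile.

Take the two molecules in turn. The nitrile oxide, `[O-:6][N+:1]#[C:7]C(F)(F)F`, offers a chain of three reacting atoms. C7 is triple-bonded to N1, which carries the formal positive charge, and N1 is singly bonded to O6, which carries the formal negative charge. The far side of C7 bears a trifluoromethyl group.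

The nitrile, `CCN(C)[C:2]#[N:5]`, offers two reacting atoms, C2 and N5, joined by a triple bond. C2 bears an amino nitrogen with one methyl group and one ethyl group on it. N5 is the terminal atom of the molecule and bears nothing further.

Now match the ends. The carbon end of the chain, C7, meets the nitrile nitrogen N5, and the oxygen end, O6, meets the nitrile carbon C2. C7-N5 is a new bond, and O6-C2 is a new bond. N1-O6 is drawn as a single bond on both sides of the arrow.

The product, `CCN(C)[c:2]1[n:5][c:7](C(F)(F)F)[n:1][o:6]1`, is neutral as drawn, with the formal charges on N1 and O6 gone. New in it is a five-membered ring of O6, N1, C7, N5 and C2. C2 now bears O6, N5 and the amino nitrogen, and C7 bears N1, N5 and the trifluoromethyl group.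

Barriers from the separated molecules, in electronic energy, in the gas phase, on geometries optimised at B3LYP-D3(BJ)/def2-SVP. The barrier of this step: 6.7 kcal/mol at B3LYP-D3(BJ)/def2-SVP; 9.4 kcal/mol at B3LYP-D3(BJ)/def2-TZVP; the move, +2.7 kcal/mol. That move has a median of +2.6 kcal/mol in its class (56 steps computed alike) and runs from +1.9 kcal/mol to +3.4 kcal/mol in eight of ten: this step lies inside that span. In eight of ten or more of these steps the class's median, added to the barrier at B3LYP-D3(BJ)/def2-SVP, gave the barrier at B3LYP-D3(BJ)/def2-TZVP to within 0.8 kcal/mol: on a next step of the class computed alike allow for that much. On this step itself 6.7 kcal/mol with the median added gives 9.3 kcal/mol, 0.1 kcal/mol from the 9.4 kcal/mol at B3LYP-D3(BJ)/def2-TZVP: within that allowance; with nothing added the two barriers lie 2.7 kcal/mol apart; this step is itself among the 56 steps counted.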